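`O=[N+]([O-])c1ccc([C:7]#[N+:9][N-:4][CH:5]=[CH2:2])cc1`

Which bonds have to be made and broken among C7, N9, N4, C5 and C2? Read them off the reaction as drawn: `O=[N+]([O-])c1ccc([C:7]#[N+:9][N-:4][CH:5]=[CH2:2])cc1>>O=[N+]([O-])c1ccc([C:7]2=[N:9][N:4]=[CH:5][CH2:2]2)cc1`. As drawn, from left to right, this step is a 1,5-electrocyclisation of an N-vinyl nitrile imine.

Start with the reactant. A benzene ring carries a nitro group on one carbon and C7 on the carbon opposite. C7 has a triple bond to N9, N9 is bonded to N4, and N4 is bonded to C5, which bears one hydrogen and has a double bond to the methylene end, C2. Where are the charges? As drawn, N9 carries a formal plus and N4 a formal minus, beside the pair of charges inside the nitro group.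

Now the changes. Which bond is made? C7-C2 forms, joining the two ends of the chain. Which bond is broken outright? None: the remaining changes are changes of order. C7-N9 drops to a double bond, C5-C2 drops to a single bond, and N4-C5 rises to a double bond. N4-N9 is drawn single on both sides of the arrow.

What else do you see at these atoms? C7 keeps the nitrophenyl group as its one substituent, C5 keeps its hydrogen and C2 keeps its two hydrogens, while N9 and N4 carry no substituent at all.

What is new in the product? A five-membered ring closed by that new bond, with C2 now a ring methylene, and N9 and N4 neutral.

Counted from the reactant at its lowest located minimum: electronic energies, gas phase, geometries from B3LYP-D3(BJ)/def2-SVP throughout. The barrier of this step: 18.7 kcal/mol at B3LYP-D3(BJ)/def2-SVP; 17.6 kcal/mol at B3LYP-D3(BJ)/def2-TZVP; the move, -1.1 kcal/mol. For that change the class's median is -1.2 kcal/mol over 100 steps computed alike; eight of ten lie between -1.5 kcal/mol and -0.8 kcal/mol; this step lies inside that span. Add the class's median to a barrier at B3LYP-D3(BJ)/def2-SVP: in eight of ten or more of these steps the sum lay within 0.4 kcal/mol of the barrier at B3LYP-D3(BJ)/def2-TZVP; on a next step of the class allow for as much. For this step too the sum came within the allowance: 17.5 kcal/mol, 0.1 kcal/mol from its barrier at B3LYP-D3(BJ)/def2-TZVP; with nothing added the two barriers lie 1.1 kcal/mol apart; this step is one of the 100 steps counted.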